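What does this ring have to give up, and how far along is that at the saddle point? Let us put the step on the board: `CCOC(=O)[C:1]1=[N:9][C@@H:3](C)[CH2:5]1>>CCOC(=O)[C:1](/[N:9]=[CH:3]\C)=[CH2:5]`. As drawn, from left to right, this step is a four-electron ring opening of a 1-azetine.

We begin by reading the left-hand structure. The ring runs C1, N9, C3, C5. C1 carries the ester group and is doubly bonded to N9. C3 carries a methyl group and one hydrogen. C5 is a methylene joined to both C1 and C3. Going from left to right, C5-C3 breaks, C5-C1 rises to a double bond, N9-C3 rises to a double bond and C1-N9 drops to a single bond. That gives us four bonds to watch on the board. How long is C5-C3 at the saddle point? Where do the other three bonds stand by then? Does charge gather at either end of the breaking bond? And how high is the pass?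

We take the length first: the optimised structures show a C5-C3 distance of 1.56 Å at the reactant end of the path and a C5-C3 distance of 2.15 Å at the transition state. For the progress of each bond, we note that the charges are IAO charges and the bond orders are of Wiberg's kind, in the IAO basis, at B3LYP-D3(BJ)/def2-SVP. The breaking bond appears as C5-C3 with a bond order of 0.54 at the transition state. C5-C3 has made 46% of its change in bond order. The remaining three bonds appear as C5-C1 with a bond order of 1.32, N9-C3 with a bond order of 1.35 and C1-N9 with a bond order of 1.52. This is a central transition state, and along the path the bonds change in one stage.

Now the two ends of the breaking bond. The methylene end has C5 with a charge of -0.29 e at the reactant end of the path and C5 with a charge of -0.34 e at the transition state. The end bearing the methyl group has C3 with a charge of 0.03 e at the reactant end of the path and C3 with a charge of 0.07 e at the transition state.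

Next we turn to the height of the pass. From here on, energies are given in electronic energy at ωB97M-V/def2-TZVP//B3LYP-D3(BJ)/def2-SVP in the gas phase, unless something else is named, and a barrier is counted from the reactant at its lowest located minimum. The calculation gives a barrier of 40.8 kcal/mol in electronic energy above the reactant at its lowest located minimum at ωB97M-V/def2-TZVP//B3LYP-D3(BJ)/def2-SVP in the gas phase. Does a surrounding medium change the picture? Going from the gas phase to the SMD (solvation model based on density) continuum model of acetonitrile at B3LYP-D3(BJ)/def2-SVP, in electronic energy, moves the barrier, counted from the reactant at its lowest located minimum, by 0.8 kcal/mol, which counts as about the same. And where does the step end? In the calculation, the two sides of our equation are separated by a reaction energy of -3.9 kcal/mol in electronic energy between the separate, relaxed molecules of the two sides at ωB97M-V/def2-TZVP//B3LYP-D3(BJ)/def2-SVP in the gas phase.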